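`C[C:1]#[N+:7][O-:6].FC(F)(F)/[N:5]=[CH:2]/c1ccccc1`

The bonds to be made and broken lie among the labelled atoms C1, N7 and O6 of one molecule and N5 and C2 of the other: `C[C:1]#[N+:7][O-:6].FC(F)(F)/[N:5]=[CH:2]/c1ccccc1>>C[C:1]1=[N:7][O:6][C@H:2](c2ccccc2)[N:5]1C(F)(F)F`. As drawn, from left to right, this step is a 1,3-dipolar cycloaddition of a nitrile oxide to an imine.

The nitrile oxide `C[C:1]#[N+:7][O-:6]` offers a chain of three atoms. C1 carries a methyl group and a triple bond to N7, N7 bears the formal positive charge, and O6, joined to N7 by a single bond, bears the formal negative charge. The imine `FC(F)(F)/[N:5]=[CH:2]/c1ccccc1` offers the double bond N5-C2. N5 carries a trifluoromethyl group, and C2 carries a hydrogen and a phenyl ring.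

Two bonds have to be made: C1-N5 joins the carbon of the nitrile oxide to the imine nitrogen, and O6-C2 joins its oxygen to the imine carbon. No drawn bond breaks in this step. N5-C2 drops to a single bond, C1-N7 is triple in the nitrile oxide and double in the product, and N7-O6 is drawn single on both sides.

New in the product `C[C:1]1=[N:7][O:6][C@H:2](c2ccccc2)[N:5]1C(F)(F)F` is a five-membered ring of C1, N7, O6, C2 and N5, neutral at every atom. C1 now bears the methyl group, N5 and a double bond to N7, while C2 bears four different groups and is drawn as a stereocentre of one configuration. At the saddle point the reacting atoms form a ring of five atoms.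

Barriers from the separated molecules, in electronic energy, in the gas phase, on geometries optimised at B3LYP-D3(BJ)/def2-SVP. This step's barrier is 6.6 kcal/mol at B3LYP-D3(BJ)/def2-SVP and 10.0 kcal/mol at ωB97M-V/def2-TZVP: it moves by +3.4 kcal/mol. That move has a median of +4.3 kcal/mol in its class (57 steps computed alike) and runs from +3.4 kcal/mol to +5.4 kcal/mol in eight of ten: this step lies at the lower edge of that span. The barrier at B3LYP-D3(BJ)/def2-SVP with the class's median added came within 1.1 kcal/mol of the barrier at ωB97M-V/def2-TZVP in eight of ten or more of these steps: allow for as much on a next step of the class. This step's own sum, 10.9 kcal/mol, misses its barrier at ωB97M-V/def2-TZVP by 0.9 kcal/mol: within the allowance; without the median added the miss is 3.4 kcal/mol; this step is itself among the 57 steps counted.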